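`C=C[N:9]=[N+:5]=[N-:4].COC(=O)OC[C:6]#[CH:8]`

Both reactions use the same alkyne, `[CH:8]#[C:6]COC(=O)OC`. In both, the terminal nitrogen N4 of an azide joins C6, the alkyne carbon that carries the side chain, and N9 joins C8, the alkyne carbon that carries hydrogen. The vinyl reaction as drawn is `C=C[N:9]=[N+:5]=[N-:4].COC(=O)OC[C:6]#[CH:8]>>C=C[n:9]1[n:5][n:4][c:6](COC(=O)OC)[cH:8]1`. Two bonds form, N9-C8 and N4-C6, and a ring of five atoms closes.

What is changed? One group on the azide: `C=C[N:9]=[N+:5]=[N-:4]` carries a vinyl group and `C[N:9]=[N+:5]=[N-:4]` carries a methyl group. That group stands on N9, an atom that takes on a new bond. N4 sits at the other end of the azide, with N5 between them.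

What happens to the barrier when the group is swapped? What follows is electronic energy at ωB97M-V/def2-TZVP on geometries from B3LYP-D3(BJ)/def2-SVP in the gas phase, with each barrier counted from the separated molecules, wherever nothing else is named. In the calculation, from the methyl member to the vinyl member the barrier in electronic energy above the separated molecules at ωB97M-V/def2-TZVP//B3LYP-D3(BJ)/def2-SVP in the gas phase goes up by 1.3 kcal/mol, from 17.4 kcal/mol to 18.7 kcal/mol.

What happens at the atom that carries the group? In the optimised structures, N9-C8 at the transition state of the methyl member, 2.15 Å, is shorter than that bond at the transition state of the vinyl member, 2.19 Å.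

Does the swap reach the other end of the azide? Looking at that end, N4-C6 at the transition state of the methyl member, 2.23 Å, is longer than that bond at the transition state of the vinyl member, 2.18 Å.

How do the two new bonds stand within each member? By bond order is meant the Wiberg bond order in the IAO basis, by charge the IAO charge, at B3LYP-D3(BJ)/def2-SVP. N9-C8 and N4-C6 are about equally far along at the transition state of the methyl member, and N9-C8 and N4-C6 are about equally far along at the transition state of the vinyl member. Along the whole path, the transition state is early in both members.

What charge do the two reacting azide nitrogens hold? The calculation places -0.18 e on N9 at the transition state of the methyl member and -0.17 e on N4. The corresponding atoms of the other azide hold -0.16 e on N9 at the transition state of the vinyl member and -0.15 e on N4. On the alkyne side, the two members are about the same in the charge on C8 and the charge on C6, all at the transition state.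

Where does each step end? For the finished rings, the reaction energy in electronic energy between the separate, relaxed molecules of the two sides at ωB97M-V/def2-TZVP//B3LYP-D3(BJ)/def2-SVP in the gas phase for the vinyl member, -75.9 kcal/mol, is higher than that for the methyl member, -79.5 kcal/mol.

One further computed pair of barriers remains to be read beside the first. In that pair, the barrier in electronic energy above the separated molecules at B3LYP-D3(BJ)/def2-SVP in the gas phase for the methyl member, 12.0 kcal/mol, and that for the vinyl member, 12.5 kcal/mol, are about the same.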